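`O=[C:8]=[CH:1]F.COC(OC)[CH:4]=[O:2]`

Which bonds have to be made and which broken among C1, C4, C8 and O2? Start from the step as drawn: `O=[C:8]=[CH:1]F.COC(OC)[CH:4]=[O:2]>>COC(OC)[C@@H:4]1[C@@H:1](F)[C:8](=O)[O:2]1`. As drawn, from left to right, this step is a [2+2] cycloaddition of a ketene with a carbonyl compound to a beta-lactone. On the left stands the ketene `O=[C:8]=[CH:1]F`: C8 is its central carbon, doubly bonded both to an oxygen and to C1, and C1 carries a fluorine and a hydrogen. Its partner is the aldehyde `COC(OC)[CH:4]=[O:2]`, whose carbonyl carbon C4 is doubly bonded to O2 and carries a hydrogen and a carbon with two methoxy groups. On the right stands one molecule, `COC(OC)[C@@H:4]1[C@@H:1](F)[C:8](=O)[O:2]1`. What is new there? Two bonds form: C1-C4 joins the fluorine-bearing carbon of the ketene to the carbonyl carbon of the aldehyde, and C8-O2 joins the central ketene carbon to the aldehyde oxygen. And what is gone? No pair of atoms comes apart; C1-C8 drops to a single bond, and C4-O2 drops to a single bond. The atoms C1, C4, O2 and C8 make up a four-membered ring. What do you find at its carbons? C8 is a carbonyl carbon, while C1 and C4 are stereocentres, each with its configuration drawn. Electronic energies in the gas phase are used throughout; by reaction energy is meant the difference between the separate, relaxed molecules of the two sides; the two levels differ in how the energy is computed, not in the structures: the geometries are those of B3LYP-D3(BJ)/def2-SVP. From B3LYP-D3(BJ)/def2-SVP to B3LYP-D3(BJ)/def2-TZVP this step's reaction energy goes from -48.6 kcal/mol to -42.2 kcal/mol; that is a shift of +6.4 kcal/mol. Among the 383 steps counted for this class, shifts run from +5.4 kcal/mol to +7.4 kcal/mol in eight cases of ten, with a median of +6.3 kcal/mol; among those counted, this step lies inside that span. Given a further step of the class, add 6.3 kcal/mol to the value at B3LYP-D3(BJ)/def2-SVP, and the result estimates that step's reaction energy at B3LYP-D3(BJ)/def2-TZVP, usually to within 1.1 kcal/mol, that span's farthest reach from its median; what the margin covers is the shift's spread among the counted steps, not the error of either level. Applied to this step, the rule turns -48.6 kcal/mol into -42.3 kcal/mol (plus 6.3 kcal/mol), against -42.2 kcal/mol at B3LYP-D3(BJ)/def2-TZVP; the two values lie 0.1 kcal/mol apart, inside the margin.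

How often such an estimate holds was counted on some computed cases of the class; for further cases it may hold less often.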